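Start with the drawing. Take `C/[N+:4]([CH2-:6])=[CH:7]/[C:9](C)=[O:8]`: N4 carries a methyl group and the formal plus charge, C6 is a methylene end with the formal minus charge, and C7 bears the acetyl group, with C9 as its carbonyl carbon and O8 as its oxygen. The alkene `COC(=O)O[CH:1]=[CH2:3]` has the methoxycarbonyloxy group on C1, while C3 is a methylene end.

The step as drawn is `C/[N+:4]([CH2-:6])=[CH:7]/[C:9](C)=[O:8].COC(=O)O[CH:1]=[CH2:3]>>COC(=O)O[C@@H:1]1[CH2:6][N:4](C)[C@H:7]([C:9](C)=[O:8])[CH2:3]1`.

As drawn, from left to right, this step is a 1,3-dipolar cycloaddition of an azomethine ylide to an alkene.

Two bonds form, C7-C3 and C6-C1. A five-membered ring closes through C1, C6, N4, C7 and C3, and C3-C1 and N4-C7 each drop to a single bond. The saddle point has the exo shape, with the acetyl carbonyl group s-cis to the N4-C7 bond. It and the minima on both sides were optimised at B3LYP-D3(BJ)/def2-SVP, and every other level is a single point on those structures.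

What is open: how high is the barrier at the level of the optimisation? What does going to each other level do to that number? And what does the barrier come to when it is counted from the complex of the two partners? For the energies, unless the sentence names something else, read every energy as electronic energy at B3LYP-D3(BJ)/def2-SVP in the gas phase and every barrier as measured from the separated molecules.

Shifts before barriers, and I take one basis set after another, then one functional after another. Beginning with the basis sets, in electronic energy in the gas phase, the change from B3LYP-D3(BJ)/def2-SVP to B3LYP-D3(BJ)/6-31G(d)//B3LYP-D3(BJ)/def2-SVP moves the barrier, counted from the separated molecules, by 0.6 kcal/mol: the two values count as about the same. For the next basis set, in electronic energy in the gas phase, the change from B3LYP-D3(BJ)/def2-SVP to B3LYP-D3(BJ)/def2-TZVP//B3LYP-D3(BJ)/def2-SVP raises the barrier, counted from the separated molecules, by 4.0 kcal/mol. Turning to the functionals, in electronic energy in the gas phase, the change from B3LYP-D3(BJ)/def2-SVP to PBE0-D3(BJ)/def2-SVP//B3LYP-D3(BJ)/def2-SVP lowers the barrier, counted from the separated molecules, by 1.2 kcal/mol. Finally, in electronic energy in the gas phase, the change from B3LYP-D3(BJ)/def2-SVP to ωB97X-D/def2-SVP//B3LYP-D3(BJ)/def2-SVP raises the barrier, counted from the separated molecules, by 2.2 kcal/mol.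

Now the barriers themselves, in that same order. The optimised saddle point has a 2.0 kcal/mol barrier above the separated molecules, in electronic energy at B3LYP-D3(BJ)/def2-SVP in the gas phase. With the next basis set, the calculation gives a 1.4 kcal/mol barrier above the separated molecules, in electronic energy at B3LYP-D3(BJ)/6-31G(d)//B3LYP-D3(BJ)/def2-SVP in the gas phase, and beside it a 13.3 kcal/mol barrier above the complex of the two partners, in electronic energy at B3LYP-D3(BJ)/6-31G(d)//B3LYP-D3(BJ)/def2-SVP in the gas phase. Keep basis-set superposition in mind: with a double-zeta basis, partners that sit close use each other's basis functions, so the complex and the saddle point both come out a few kcal/mol too low relative to the separated molecules. For the basis set after that, the computed climb comes out as a 6.0 kcal/mol barrier above the separated molecules, in electronic energy at B3LYP-D3(BJ)/def2-TZVP//B3LYP-D3(BJ)/def2-SVP in the gas phase. Among the functionals, the saddle point carries a 0.8 kcal/mol barrier above the separated molecules, in electronic energy at PBE0-D3(BJ)/def2-SVP//B3LYP-D3(BJ)/def2-SVP in the gas phase, along with an 11.9 kcal/mol barrier above the complex of the two partners, in electronic energy at PBE0-D3(BJ)/def2-SVP//B3LYP-D3(BJ)/def2-SVP in the gas phase. The final entry for the barrier is a 4.2 kcal/mol barrier above the separated molecules, in electronic energy at ωB97X-D/def2-SVP//B3LYP-D3(BJ)/def2-SVP in the gas phase.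

And the reaction energy, level by level, in the same order? The optimised minima give a reaction energy that comes to -53.1 kcal/mol between the separate, relaxed molecules of the two sides, in electronic energy at B3LYP-D3(BJ)/def2-SVP in the gas phase. Next comes a reaction energy that comes to -54.9 kcal/mol between the separate, relaxed molecules of the two sides, in electronic energy at B3LYP-D3(BJ)/6-31G(d)//B3LYP-D3(BJ)/def2-SVP in the gas phase. The basis set after that brings a reaction energy that comes to -45.0 kcal/mol between the separate, relaxed molecules of the two sides, in electronic energy at B3LYP-D3(BJ)/def2-TZVP//B3LYP-D3(BJ)/def2-SVP in the gas phase. Among the functionals there is a reaction energy that comes to -62.5 kcal/mol between the separate, relaxed molecules of the two sides, in electronic energy at PBE0-D3(BJ)/def2-SVP//B3LYP-D3(BJ)/def2-SVP in the gas phase. The closing entry in my notes is a reaction energy that comes to -63.1 kcal/mol between the separate, relaxed molecules of the two sides, in electronic energy at ωB97X-D/def2-SVP//B3LYP-D3(BJ)/def2-SVP in the gas phase. Outside that comparison, ωB97M-V/def2-TZVP, which benchmarks usually find more accurate, gives this step a reaction energy of -58.7 kcal/mol on the same geometries. ωB97M-V/def2-TZVP also gives this step a barrier of 5.9 kcal/mol above the separated molecules, though there it is not clearly the better level.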